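The case concerns `[c:6]1(c(C)c(nc(n1)OC[C@H]1[C@H](c2ncccn2)C1)NCc1c(C)nc(C)s1)[Cl:7].C[NH:5]C>>c1(C)nc(sc1CNc1c([c:6]([NH+:5](C)C)nc(OC[C@H]2[C@H](c3ncccn3)C2)n1)C)C.[Cl-:7]`. In the substrate, C6 belongs to a six-membered ring holding two nitrogens. It bears Cl7, and its two ring neighbours are a ring nitrogen and a carbon carrying a methyl group. The next ring carbon bears a secondary amine nitrogen, linked through a methylene group to a five-membered ring containing sulfur and nitrogen. In the dimethylamine, N5 carries two methyl groups and one hydrogen. In the product as drawn, N5 carries those same three groups and a bond to C6, with a formal positive charge, and chloride stands apart. Between the two sides, C6-N5 forms and C6-Cl7 breaks.

What happens here is an attack of a neutral amine at a chlorine-bearing heteroaryl carbon.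

How high is the barrier of this step? To which kind of energy does a given number belong, and what becomes of it when the count begins elsewhere?

Throughout, the zero is the separated molecules, in gas-phase electronic energy, if nothing else is said. Behind the energies and structures stands the neural network potential OrbMol v2. The step has a barrier that comes to 17.1 kcal/mol in electronic energy above the separate molecules. One starting conformer underlies the barrier.

What becomes of that number in free energy? In the treatment of low modes after Grimme, the entropy of each vibration lies between that of a harmonic oscillator and that of a free rotor, and the softer the vibration, the closer it comes to the rotor, while zero-point energy and enthalpy stay harmonic. In free energy (Grimme's treatment of low modes, at 298 K and 1 atm), the barrier from the separated molecules is 14.3 kcal/mol higher than in electronic energy. In free energy this step shows a barrier that comes to 31.4 kcal/mol in free energy above the isolated molecules.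

From where is the barrier counted? The substrate and the dimethylamine also form a bound pair, which is a minimum of its own. Counting from the complex of the two partners instead of the separate molecules adds 8.9 kcal/mol to the electronic barrier. The step then shows a barrier that comes to 26.0 kcal/mol in electronic energy above the two partners' complex. Its free-energy counterpart is a barrier that comes to 27.5 kcal/mol in free energy above the partners' complex.

This step has a -14.2 kcal/mol reaction energy in electronic energy from start to end of the path, where the products lie together as an ion pair (counted from the reactants' complex, not from the separated molecules). The potential imitates ωB97M-V in def2-TZVPD. To match DFT on similar steps, the energy of the saddle point was lowered by three tenths of a kcal/mol.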